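The bonds that have to be made and broken are named by the atom labels of the reaction `O=[N+]([O-])c1ccc(-c2cc[c:5](-[c:2]3[n:8][o:9][c:7](=O)[o:3]3)cn2)cc1>>O=[C:7]=[O:9].O=[N+]([O-])c1ccc(-c2cc[c:5]([N:8]=[C:2]=[O:3])cn2)cc1`. As drawn, from left to right, this step is a loss of carbon dioxide from a dioxazolone to an isocyanate (the Lossen type). One bond forms, C5-N8, and three break: C5-C2, N8-O9 and C7-O3. C2-O3 rises to a double bond, and O9-C7 rises to a double bond. The reactant `O=[c:7]1[o:9][n:8][c:2](-[c:5]2ccc(-c3ccc([N+](=O)[O-])cc3)nc2)[o:3]1` is one molecule of three rings joined by two single bonds: a benzene ring with a nitro group, a pyridine ring and the dioxazolone. The five-membered dioxazolone ring runs through C2, N8, O9, C7 and O3 and closes back on C2. C2 is the ring carbon that carries the pyridine ring through C5, and it is doubly bonded to the ring nitrogen N8. C7 is a carbonyl carbon, flanked by the ring oxygens O9 and O3. No atom of the dioxazolone ring bears a hydrogen. C5 is a carbon of the pyridine ring, one ring carbon away from the pyridine nitrogen, and the ring carbon opposite C5 bears the nitrophenyl group. N8-O9 and C7-O3 are ring bonds, and their breaking divides the five-membered ring into two fragments: C7 with O9 and the carbonyl oxygen, and C2 with N8 and O3. C5-C2 lies outside that ring. As drawn, the pyridine ring passes from C2 to the neighbouring N8. The nitro group and the bond between the two six-membered rings stand unchanged on both sides. The fragment around C7 leaves as carbon dioxide `O=C=O`, and the new isocyanate group of `[O:3]=[C:2]=[N:8][c:5]1ccc(-c2ccc([N+](=O)[O-])cc2)nc1` stands on C5 through N8, with C2 at its centre and O3 at its end. Geometries from B3LYP-D3(BJ)/def2-SVP; on them electronic energies in the gas phase, barriers from the reactant at its lowest located minimum. At M06-2X/def2-TZVP this step's barrier is 49.6 kcal/mol, at ωB97M-V/def2-TZVP 44.8 kcal/mol: a move by -4.8 kcal/mol. Its class, 132 steps computed alike, has a median of -4.2 kcal/mol for that change, with eight of ten from -4.8 kcal/mol to -3.6 kcal/mol: this step lies at the lower edge of that span. What to allow for on a next step of this class computed alike: 0.6 kcal/mol around the barrier at M06-2X/def2-TZVP with the class's median added, as in eight of ten or more of these steps. Tried on this step: 45.4 kcal/mol expected, 44.8 kcal/mol found at ωB97M-V/def2-TZVP: off by 0.6 kcal/mol, inside the allowance.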